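`CC[N:7]=[N+:4]=[N-:8].C[C:3](C(=O)C(F)(F)F)=[CH2:1]>>CC[N:7]1[N:4]=[N:8][C@:3](C)(C(=O)C(F)(F)F)[CH2:1]1`

`C=C[N:7]=[N+:4]=[N-:8].C[C:3](C(=O)C(F)(F)F)=[CH2:1]>>C=C[N:7]1[N:4]=[N:8][C@:3](C)(C(=O)C(F)(F)F)[CH2:1]1`

One class holds both reactions shown: taken from left to right as drawn, either one is a 1,3-dipolar cycloaddition of an azide to an alkene.

One change separates the two structures: the group on N7 is an ethyl group in the ethyl member and a vinyl group in the vinyl member. On the left-hand side of each reaction stand two separate molecules. One is the azide, a chain of three nitrogens with N7 double-bonded to N4, N4 double-bonded to N8, a formal plus charge on N4 and a formal minus charge on N8. The other is the alkene partner, the same in both members: a methylene end C1 double-bonded to C3, with C3 carrying a methyl group and a carbonyl group whose carbon bears a trifluoromethyl group. On the right-hand side stands one neutral molecule with a ring of five atoms: N7, N4, N8, C3 and C1. For both members, the same two bonds are new on the right-hand side: N7-C1 and N8-C3. N7-N4 drops to a single bond, and C1-C3 drops to a single bond. On both sides, the ethyl or vinyl group is bonded directly to N7, an atom whose bonds change; on the right-hand side it is the substituent on that ring atom.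

The level B3LYP-D3(BJ)/def2-SVP and electronic energy are common to the four reaction energies; structures are not part of the comparison: reactants and products are the gas-phase ones in both media; one definition serves both members: right-hand side less left-hand side, taken between the separate, relaxed molecules of the two sides; a difference of 1.0 kcal/mol or less is too close to call; above that, the lower reaction energy is the more negative or less positive one. In the gas phase, -24.5 kcal/mol is computed as the reaction energy of the ethyl member, -26.2 kcal/mol as that of the vinyl member: the vinyl member is lower in reaction energy by 1.7 kcal/mol. The reaction energies in a conductor-like polarizable continuum model of acetonitrile are -25.0 kcal/mol (the ethyl member) and -27.6 kcal/mol (the vinyl member): the vinyl member is lower in reaction energy by 2.6 kcal/mol. Run the vinyl member's reaction forwards and the ethyl member's backwards, on paper: the energy of that exchange is the vinyl member's reaction energy less the ethyl member's. The ethyl member's reaction energy shifts by -0.5 kcal/mol between the gas phase and the conductor-like model of acetonitrile; the vinyl member's shifts by -1.4 kcal/mol; the difference was -1.7 kcal/mol and becomes -2.6 kcal/mol: a change of 0.9 kcal/mol. The count for this class covers 837 pairs built from 758 reactions: one reaction energy shifts by 1.0 kcal/mol and a pair's difference by 0.5 kcal/mol (median sizes); in eight pairs out of ten the difference changes by 1.3 kcal/mol at most; of 574 pairs with a lower member in the gas phase, that member is still the lower in the conductor-like model of acetonitrile in 505, the other one in 8, and the call is too close in 61; this pair is one of the pairs counted for the class. If a further pair from the class is to be judged, take the difference as it stands in the gas phase and use that value in the conductor-like model of acetonitrile: eight pairs out of ten stay within 1.3 kcal/mol; of the 574 ranked pairs the ranking survives in 505; single reaction energies are shifted at least twice as much, 1.0 kcal/mol against 0.5 kcal/mol in the median; the counts compare one setting with the other and give no verdict on the continuum model. In this pair the difference changes by 0.9 kcal/mol, within the rule's 1.3 kcal/mol; in the gas phase as in the conductor-like model of acetonitrile, the lower reaction energy belongs to the vinyl member.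

How often such an estimate holds was counted on some computed cases of the class; for further cases it may hold less often.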